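Structures first. On the left of `C[C:5]([O:9][CH2:6][C:2](F)=[CH2:7])=[S:8]>>C[C:5](=[O:9])[S:8][CH2:7][C:2](F)=[CH2:6]`, C5 carries a methyl group, is double-bonded to S8 and single-bonded to O9. O9 holds the methylene C6, and its neighbour C2 bears the fluorine and a double bond to the terminal methylene C7. On the right, C5 still carries the methyl group, but O9 is its doubly bonded partner and S8 its single-bonded one. S8 holds the methylene C7, and C2, still bearing the fluorine, is double-bonded to the terminal methylene C6.

As drawn, from left to right, this step is a [3,3] rearrangement of an O-allylic thiono compound to the S-allylic thiolo compound, drawn as one step.

Going through the drawing bond by bond: S8-C7 forms and O9-C6 breaks. C5-O9 rises to a double bond, and S8-C5 drops to a single bond. C6-C2 rises to a double bond, and C2-C7 drops to a single bond. So S8 binds at the carbon that is the far end of the double bond on the left, and the carbon that held O9 becomes the new terminal methylene. The fluorine stays on C2 and the methyl group stays on C5.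

What stays open from the drawing: where along the path the transition state lies, how high it stands, and how it is placed by the bond orders.

Two conventions for everything below. Unless something else is named, an energy here is an electronic energy at B3LYP-D3(BJ)/def2-SVP in the gas phase and a barrier is counted from the minimum at the reactant end of the path. This step's numbers are for its chair transition state. The bond orders are of Wiberg's kind, in the IAO basis.

Along the path, the atom pairs to watch are S8 with C7 and O9 with C6. 27% of the way along the stretch of the path in which the bonds change, the electronic energy at B3LYP-D3(BJ)/def2-SVP in the gas phase lies 30.8 kcal/mol above the minimum at the reactant end of the path; S8-C7 measures 2.63 Å (bond order 0.18), O9-C6 measures 1.75 Å (0.61).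

Where does the transition state lie? The transition state is reached at 36% of the stretch of the path in which the bonds change.

How high is it? The calculation finds a barrier of 32.4 kcal/mol at B3LYP-D3(BJ)/def2-SVP in the gas phase, in electronic energy, above the minimum at the reactant end of the path. Beside it stands a barrier of 36.8 kcal/mol at ωB97M-V/def2-TZVP//B3LYP-D3(BJ)/def2-SVP in the gas phase, in electronic energy, above the minimum at the reactant end of the path.

By the bond orders, is this transition state early, central or late? Early or late is judged here by the bond orders: on average the two forming and breaking bonds have come 41% of their way at the transition state (early under 40%, late over 60%), which makes it central; the place on the way, in per cent of the stretch, is a second measure. The path has a single stage.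

Back to the pairs S8 with C7 and O9 with C6. 76% of the way along the stretch of the path in which the bonds change, the electronic energy at B3LYP-D3(BJ)/def2-SVP in the gas phase lies 17.7 kcal/mol above the minimum at the reactant end of the path; S8-C7 measures 2.21 Å (bond order 0.76), O9-C6 measures 2.32 Å (0.07).

From the point at 76% of that stretch the energy has 31.2 kcal/mol yet to fall to the minimum at the product end of the path. The step has a reaction energy of -13.5 kcal/mol at B3LYP-D3(BJ)/def2-SVP in the gas phase, in electronic energy, between the minima at the two ends of the path.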